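A: Look at `COC(=O)c1ccc(/[CH:8]=[CH:6]\[CH2:9][O:5][CH:2]=[CH2:3])cc1`. C8 carries the benzene ring, and the ester group stands para to C8 on that ring. C8 is double-bonded to C6, and C6 is joined to the methylene C9. C9 is bonded to O5, and O5 holds the vinyl unit: C2, then the methylene end C3.

B: So the oxygen sits between an allyl chain and a vinyl group. What does the drawn reaction do with them?

A: Here it is: `COC(=O)c1ccc(/[CH:8]=[CH:6]\[CH2:9][O:5][CH:2]=[CH2:3])cc1>>COC(=O)c1ccc([C@H:8]([CH2:3][CH:2]=[O:5])[CH:6]=[CH2:9])cc1`. C3-C8 forms and O5-C9 breaks. C2-O5 rises to a double bond, and C2 becomes the aldehyde carbon. C9-C6 rises to a double bond, and that pair of atoms becomes a vinyl group on C8. C3-C2 drops to a single bond, and so does C6-C8.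

B: Then C8 ends up holding the aryl ring, the new vinyl group and the methylene C3, with the aldehyde one carbon further out. Where is the fork?

A: The bonds give none. Both paths start from the same molecule, change the same bonds and arrive at `[CH2:9]=[CH:6][C@@H:8]([CH2:3][CH:2]=[O:5])c1ccc(C(=O)OC)cc1`. They differ by name. The reacting atoms C3, C2, O5, C9, C6 and C8 form a ring of six atoms at the saddle point. On one path they lie roughly as in the boat form of cyclohexane, and on the other roughly as in the chair form.

B: That leaves three open questions. What are the two changing distances at each saddle point, how far has each bond come, and how high is each barrier? Start with the boat.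

A: The optimised boat saddle point has 2.50 Å for C3-C8 and 2.03 Å for O5-C9 at the boat transition state. For what comes next, bond orders are Wiberg bond orders in the IAO basis, at B3LYP-D3(BJ)/def2-SVP. On the sequence of events, at the boat transition state, C3-C8 is less advanced than O5-C9.

B: And the chair?

A: Its saddle point has 2.41 Å for C3-C8 and 1.98 Å for O5-C9 at the chair transition state. Here too the calculation has an answer on the sequence: at the chair transition state, O5-C9 is further along than C3-C8.

B: Where do the two saddle points stand along their paths, and how do the shares of bond change compare?

A: On position, the transition state is central in both paths. On the shares, the two paths are about the same in the share of its change in bond order that C3-C8 has made and the share of its change in bond order that O5-C9 has made, all at the transition state.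

B: Now the heights, from the common zero.

A: What follows is electronic energy at ωB97M-V/def2-TZVP on geometries from B3LYP-D3(BJ)/def2-SVP in the gas phase wherever nothing else is named, with each barrier counted from the reactant at its lowest located minimum. For this pair, from the boat path to the chair path the barrier in electronic energy above the reactant at its lowest located minimum at ωB97M-V/def2-TZVP//B3LYP-D3(BJ)/def2-SVP in the gas phase goes down by 4.6 kcal/mol, from 40.7 kcal/mol to 36.1 kcal/mol. In the calculation, the chair path is favoured over the boat path, of the paths computed.

B: And the two ends of the reaction?

A: Both paths end in one product, and the reaction energy in electronic energy between the separate, relaxed molecules of the two sides at ωB97M-V/def2-TZVP//B3LYP-D3(BJ)/def2-SVP in the gas phase on the boat path, -15.7 kcal/mol, and that on the chair path, -15.7 kcal/mol, are about the same.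

B: What do the energies from the geometry calculations give?

A: With those numbers, the barrier in electronic energy above the reactant at its lowest located minimum at B3LYP-D3(BJ)/def2-SVP in the gas phase on the chair path, 30.4 kcal/mol, is lower than that on the boat path, 33.8 kcal/mol.

B: Set the two saddle points side by side, one bond at a time.

A: For the forming bond, C3-C8 at the boat transition state, 2.50 Å, is longer than that bond at the chair transition state, 2.41 Å. For the breaking bond, O5-C9 at the boat transition state, 2.03 Å, is longer than that bond at the chair transition state, 1.98 Å.

B: Does the barrier go along with the C3-C8 distance at the transition state?

A: In this pair the lower barrier in electronic energy above the reactant at its lowest located minimum at ωB97M-V/def2-TZVP//B3LYP-D3(BJ)/def2-SVP in the gas phase goes with the shorter C3-C8 distance at the transition state.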